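`c1(cc([c:5](-[n:4]2nc([n:8][c:1]2-[c:10]2[cH:2]cc(Cl)c[c:6]2[O:7]C)C(=O)NN2C[C@@H]3CCC[C@@H]3C2)[cH:3]c1)Cl)Cl`

This case turns on the groups beside the moving bond C10-C1, where a benzene ring on C10 meets a triazole on C1, as the drawing sets out: `c1(cc([c:5](-[n:4]2nc([n:8][c:1]2-[c:10]2[cH:2]cc(Cl)c[c:6]2[O:7]C)C(=O)NN2C[C@@H]3CCC[C@@H]3C2)[cH:3]c1)Cl)Cl` Of the four atoms beside the axis, C2 bears a hydrogen, C6 bears a methoxy group, N8 is bare and N4 bears an aryl ring. Behind geometries and energies stands OrbMol v2 (a neural network potential). In the flat form C6 lines up with N8, and C2 with N4. What happens here is the passage of two joined aromatic rings through one plane. Chlorine atoms sit on both aryl rings, and the other carbon of the triazole carries an amide chain ending in a fused bicyclic amine. Only this passage was computed, not the one that brings C6 past N4.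

The forecaster saw C1 sitting between two unequal neighbours, a bare N8 and an N4 carrying a dichlorophenyl ring, which its ortho chlorine held roughly perpendicular to the triazole, placing C5 near the moving ring. In the flat form, it pictured H2 pressing on the edge and face of that ring, and it judged this a moderate clash, as only a hydrogen was involved and the neighbour could bend away and splay outward. On the other side, it found no steric disaster in O7 facing N8, although two opposed lone pairs at short range added electrostatic repulsion. It kept the methyl pointed away from the triazole, roughly in the plane of its ring. It credited conjugation with giving back some stabilisation at planarity, while noting that the offset contact between the aryl rings in the twisted start was lost on flattening. It took the start to be a crowded biaryl with a single ortho substituent on its benzene ring, its ring planes well apart. It regarded this as the easier of the planar passages, as the methoxy avoided the aryl-bearing nitrogen, and it settled on a modest barrier.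

How far do the rings swing on the path from minimum to minimum? The twist of one ring against the other goes from about 55° in the first minimum to 4° at the saddle point and to about 65° in the second minimum. On the twist at the start the forecaster said 48°, which is about 7° too narrow. The potential approximates ωB97M-V with def2-TZVPD. C10-C1 moves from 1.47 Å through 1.48 Å in the transition structure to 1.47 Å. The angle C6-C10-C1 runs from 120° in the first minimum to 121° in the transition structure and to 120° in the second minimum. The torsion C6-C10-C1-N4 measures -176° at the saddle point. How near do the passing atoms come? Where C6 passes N8, the nearest approach is O7···N8 at 2.64 Å, and where C2 passes N4, the nearest approach is H2···C5 at 2.29 Å. N4-C5 turns as well on the way. Gas-phase electronic energy is meant, counted from the starting form. The path from the first minimum carries a 5.7 kcal/mol barrier. The path started from a single initial conformer. The guess of 3.0 kcal/mol for the barrier was 2.7 kcal/mol too low. End minus start is 0.8 kcal/mol, too little to call one the lower.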